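`[H]/[N:6]=[CH:2]/C(=C)C.C[CH:5](N)[NH2:3]`

Six atoms make up the ring at the saddle point of this step: C5, H5, C2, N6, H3 and N3. What has to be known about them before any energy is worth asking for? Their origin, to begin with. C5, H5, N3 and H3 belong to the diamine `C[CH:5](N)[NH2:3]`, while C2 and N6 belong to the imine `[H]/[N:6]=[CH:2]/C(=C)C`. H5 passes from C5 to C2, and H3 passes from N3 to N6, which leads to `[H]/[N:3]=[C:5](\C)N` and `C=C(C)[CH2:2][NH2:6]`. So C5-H5 and N3-H3 break, while H5-C2 and H3-N6 form. C5-N3 rises to a double bond, and C2-N6 drops to a single bond.

A sceptic next asks what any barrier for this exchange rests on. The saddle point and the minima on both sides were optimised at B3LYP-D3(BJ)/def2-SVP, and every other level is a single point on those geometries. How high is the barrier at the geometry's own level? What do the other levels give? What does the reaction energy come to? And how far does each level stand from the geometry's own number?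

For all that comes next, the level is B3LYP-D3(BJ)/def2-SVP in the gas phase and the energies are given in electronic energy, unless something else is named; a barrier is counted from the separated molecules. The geometry's own level has a barrier in electronic energy above the separated molecules at B3LYP-D3(BJ)/def2-SVP in the gas phase that comes to 26.1 kcal/mol. What remains once the dispersion term is taken away? The calculation brings a barrier in electronic energy above the separated molecules at B3LYP/def2-SVP//B3LYP-D3(BJ)/def2-SVP in the gas phase that comes to 33.4 kcal/mol. A single point with another method and another basis set brings a barrier in electronic energy above the separated molecules at M06-2X/def2-TZVP//B3LYP-D3(BJ)/def2-SVP in the gas phase that comes to 34.6 kcal/mol. One further single point gives a barrier in electronic energy above the separated molecules at ωB97M-V/def2-TZVP//B3LYP-D3(BJ)/def2-SVP in the gas phase that comes to 35.8 kcal/mol.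

And the two sides of the reaction, each taken as relaxed molecules? The geometry's own level has a -8.6 kcal/mol reaction energy in electronic energy between the separate, relaxed molecules of the two sides at B3LYP-D3(BJ)/def2-SVP in the gas phase. Next stands a -8.6 kcal/mol reaction energy in electronic energy between the separate, relaxed molecules of the two sides at B3LYP/def2-SVP//B3LYP-D3(BJ)/def2-SVP in the gas phase. The third entry is a -9.0 kcal/mol reaction energy in electronic energy between the separate, relaxed molecules of the two sides at M06-2X/def2-TZVP//B3LYP-D3(BJ)/def2-SVP in the gas phase. The fourth is a -9.0 kcal/mol reaction energy in electronic energy between the separate, relaxed molecules of the two sides at ωB97M-V/def2-TZVP//B3LYP-D3(BJ)/def2-SVP in the gas phase.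

Now the distance of each level from the geometry's own barrier, and a check on the dispersion term comes at the head of it. At B3LYP-D3(BJ)/def2-SVP, in electronic energy, the D3(BJ) dispersion term lowers the barrier, counted from the separated molecules, by 7.3 kcal/mol. The next shift to ask about concerns the third level: in electronic energy in the gas phase, the change from B3LYP-D3(BJ)/def2-SVP to M06-2X/def2-TZVP//B3LYP-D3(BJ)/def2-SVP raises the barrier, counted from the separated molecules, by 8.5 kcal/mol. One shift remains: in electronic energy in the gas phase, the change from B3LYP-D3(BJ)/def2-SVP to ωB97M-V/def2-TZVP//B3LYP-D3(BJ)/def2-SVP raises the barrier, counted from the separated molecules, by 9.7 kcal/mol.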